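`[Pd+:6]<-1(<-[P:3](C(C)C)(C(C)C)CC[P:5]1(C(C)C)C(C)C)[CH2:2][CH2:1]c1c(cc(cc1)-c1nc(co1)C(=O)OCc1ccccc1)F>>[PdH+:6]<-1<-2(<-[P:5](CC[P:3]1(C(C)C)C(C)C)(C(C)C)C(C)C)<-[CH:1](=[CH2:2]2)c1ccc(-c2occ(n2)C(OCc2ccccc2)=O)cc1F`

Start at the far end of the chain: a benzyl ester sits on an oxazole, the oxazole sits on a benzene ring with a fluorine on the carbon next to the one bearing C1, and C1, carrying H1, leads through C2 to Pd6. The step is the loss of a beta hydrogen from a cationic palladium alkyl to the metal. The ligands on Pd6 at the start include bis(diisopropylphosphino)ethane. A neural network potential named OrbMol v2 produced both geometries and energies. In the drawing Pd6-H1 forms while C1-H1 breaks; C1 joins Pd6 as part of the bound alkene. Out on the ester, the oxazole and the fluorinated ring the bonds stay as drawn, and I can leave those groups alone from here on.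

What does the drawing leave open? Does anything else touch the metal at the start, and where do the phosphorus atoms stand relative to the atoms that move? At the start H1 and C1 are held by Pd6 in an agostic contact that is not drawn. At the start C2 stands across Pd6 from P5, at the end the former H1 from P3; forms with the ligands rearranged were not computed.

Now the shape, and my plan is to track H1 first, then the carbons, then the phosphorus atoms. How far has H1 travelled at the saddle, and has the metal already taken it by then? C1-H1 passes from 1.19 Å in the first minimum to 1.69 Å at the saddle, and Pd6-H1 moves from 1.59 Å in the transition structure to 1.57 Å in the second minimum. How do the carbons follow? In the first minimum Pd6-C1 is 2.34 Å, at the saddle point 2.28 Å. Pd6-C2 is 2.04 Å in the first minimum, 2.15 Å at the transition state and 2.30 Å in the second minimum, and C2-C1 moves from 1.50 Å through 1.41 Å in the transition structure to 1.37 Å. What happens on the phosphorus side of the metal? Pd6-P3 is 2.25 Å in the first minimum, 2.33 Å at the saddle and 2.37 Å in the second minimum, while Pd6-P5 is 2.35 Å in the first minimum, 2.29 Å at the saddle and 2.24 Å in the second minimum.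

Energies next, and first a note on where they come from. OrbMol v2 aims to copy ωB97M-V/def2-TZVPD; a small network trained at that level on like steps corrected its electronic energies. The complex bears a single positive charge overall, and the counterion was left out. Barriers start from the starting minimum, in gas-phase electronic energy. The step takes a climb of 4.6 kcal/mol to the saddle point. The path was traced from a single starting conformer. Counted from the start, the final form is 1.9 kcal/mol higher. One barrier of the step, forward or back, lies near the method's error. Two caveats go in my notes here. Electronic energies hold no zero-point energy, while a hydrogen moves in this step. The other steps of the cycle were not calculated.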